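Question: how does `C#[C:6][CH:5]([OH:3])C[C:2](C)=[O:4]` rearrange to `C#CC(C)(O)CC=O`, where on the path does the transition state lie, and do the changing bonds move together?

Answer. Two bonds have to be made, C2-C6 and O4-H3, and two have to be given up, C5-C6 and O3-H3. With labels the reaction is `C#[C:6][CH:5](C[C:2](C)=[O:4])[OH:3]>>C#[C:6][C:2](C)(C[CH:5]=[O:3])[OH:4]`. In the reactant the alkynyl carbon C6 sits on C5, the carbon that also carries the hydroxyl group of O3 and H3. One methylene group links C5 to the ketone carbon C2, which bears a methyl group and the carbonyl oxygen O4. In the product C6 is bonded to C2, the former H3 is bonded to O4, and C5 is left as an aldehyde carbon. On the way C5-O3 rises to a double bond and C2-O4 drops to a single bond. The alkynyl group and the hydrogen thus travel in the same direction, from the C5 and O3 end to the C2 and O4 end of the chain. The reacting atoms form a ring of six atoms at the transition state.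

Three things are open. How high is the barrier? Where does the top of the path lie? Do the two bonds to H3 change as a pair?

Two conventions come ahead of any number. For the bonds, the charges are IAO charges and the bond orders are of Wiberg's kind, in the IAO basis. For the energies, what follows is electronic energy at B3LYP-D3(BJ)/def2-SVP in the gas phase wherever nothing else is named, with each barrier counted from the minimum at the reactant end of the path.

The walk starts at the reactant end, and the things to look at there are the distance from C6 to its new partner C2 and the distance from H3 to O4. In the computed path, at 3% of the stretch of the path in which the bonds change the electronic energy at B3LYP-D3(BJ)/def2-SVP in the gas phase is 15.2 kcal/mol above the minimum at the reactant end of the path, with C2-C6 at 2.41 Å (bond order 0.04), O4-H3 at 1.66 Å (0.12), C5-C6 at 1.56 Å (0.96), O3-H3 at 0.98 Å (0.75).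

Next comes the top of the path. The calculation finds that the transition state comes at 47% of the stretch of the path in which the bonds change, and judged by how far the bond changes have come, the transition state is central. The climb to it amounts to a barrier of 57.8 kcal/mol in electronic energy above the minimum at the reactant end of the path at B3LYP-D3(BJ)/def2-SVP in the gas phase. A single-point energy on the same geometry yields a barrier of 60.6 kcal/mol in electronic energy above the minimum at the reactant end of the path at ωB97M-V/def2-TZVP//B3LYP-D3(BJ)/def2-SVP in the gas phase.

What of the hydrogen on its way between the two oxygen atoms? As for the timing, along the path O3-H3 and O4-H3 change together. The midpoints of the two bonds are these: O3-H3 is half changed at 41% of the stretch of the path in which the bonds change, and O4-H3 is half changed at 41% of that stretch.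

What remains is the product end. There the same four distances are read again, now with C6 close to C2 and the former H3 sitting on O4, and the energy is again counted from the reactant side. Close to the end of the path, at 96% of the stretch of the path in which the bonds change the electronic energy at B3LYP-D3(BJ)/def2-SVP in the gas phase is 20.6 kcal/mol above the minimum at the reactant end of the path, with C2-C6 at 1.58 Å (bond order 0.94), O4-H3 at 0.98 Å (0.77), C5-C6 at 2.36 Å (0.05), O3-H3 at 1.73 Å (0.10).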